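Which bonds have to be made and which broken in `C[N-:2][N+:1]#[C:8]C(F)(F)F.CO[CH:5]=[CH2:7]>>CO[C@@H:5]1[C:8](C(F)(F)F)=[N:1][N:2](C)[CH2:7]1`?

The step drawn here, read from left to right, is a 1,3-dipolar cycloaddition of a nitrile imine to an alkene.

Two bonds form, C8-C5 and N2-C7, and each joins an atom of one molecule to an atom of the other. No pair of atoms bonded on the left is parted on the right. C5-C7, the double bond of the alkene, drops to a single bond. C8-N1, a triple bond on the left, stands as a double bond on the right.

One molecule on the left is an open chain running from N2 through N1 to C8. N2 carries a methyl group and a formal negative charge, N1 carries a formal positive charge, and C8 carries a trifluoromethyl group. The other molecule is an alkene with two different ends: C5 carries a methoxy group and one hydrogen, and C7 is a methylene end. On the right stands one neutral molecule with a ring of five atoms: C5, C8, N1, N2 and C7. The new bond C8-C5 links the carbon with the trifluoromethyl group to the carbon with the methoxy group, and the new bond N2-C7 links the methylated nitrogen to the methylene end. C5 is a stereocentre, drawn as one configuration.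

The geometries come from B3LYP-D3(BJ)/def2-SVP and stay the same at both levels; a reaction energy is the difference between the separate, relaxed molecules of the two sides; the comparison is of electronic energies in the gas phase. At B3LYP/def2-SVP this step's reaction energy is -58.0 kcal/mol; at B3LYP-D3(BJ)/def2-SVP it is -65.3 kcal/mol; the shift is -7.3 kcal/mol. Among the 323 steps counted for this class, shifts run from -9.2 kcal/mol to -5.6 kcal/mol in eight cases of ten, with a median of -7.1 kcal/mol; among those counted, this step lies inside that span. Given a further step of the class, the estimate of the reaction energy at B3LYP-D3(BJ)/def2-SVP is the value at B3LYP/def2-SVP less 7.1 kcal/mol, allowing 2.1 kcal/mol (how far that span reaches from its median); such a margin covers the move from one level to the other and says nothing of the error left at the second. On this step: -58.0 kcal/mol less 7.1 kcal/mol gives -65.1 kcal/mol, against -65.3 kcal/mol at B3LYP-D3(BJ)/def2-SVP, 0.2 kcal/mol away, inside the margin.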